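Let us look at one step together, and here it is as drawn: `C=[C:7](/[CH:5]=[CH:2]\C)[N:8](N)O>>C=[C:7]1[CH-:5][C@@H:2](C)[N@+:8]1(N)O`. The steps of one class all share one pattern of changing bonds between the same elements; in this step a carbon-nitrogen bond forms and a carbon-carbon double bond becomes a single bond; the members are steps that start from one molecule, taken from a public data set and computed anew. For the class it counts which bonds change and which of them share an atom, nothing else in the molecule; no member has more than 10 non-hydrogen atoms. What do you see at the reacting atoms? Start with N8: it is a neutral nitrogen with three groups on it, an amino group, a hydroxyl group and the diene carbon C7. Next to it, C7 holds a terminal methylene group by a double bond and is singly bonded to C5, a carbon with one hydrogen. C5 is doubly bonded to C2, and C2 carries one hydrogen and a methyl group. You are looking at an open-chain diene, with the nitrogen on the inner carbon C7 and the methyl group on the diene's end carbon C2. Which bonds change? N8-C2 forms, joining the nitrogen to the carbon that bears the methyl group, and C5-C2 drops to a single bond. What is new in the product? A four-membered ring of N8, C2, C5 and C7, with the methylene group outside it on C7. N8 now bears a formal positive charge, C5 bears its hydrogen and a formal negative charge, and both N8 and C2 are drawn as stereocentres. B3LYP-D3(BJ)/def2-SVP for energies, geometries and harmonic frequencies alike, an ideal gas at 298.15 K and 1 atm; in this class one molecule passes through the saddle point, and barriers count from the minimum at the reactant end of the path. The Gibbs free energy of activation is the electronic barrier plus the changes in zero-point energy and thermal enthalpy, plus the entropy term, which is minus the temperature times the change in entropy. This step's barrier: 66.1 kcal/mol in electronic energy, 64.0 kcal/mol in free energy; the correction is -2.1 kcal/mol. The class is counted over 77 steps: their median correction is -1.3 kcal/mol, and four in five of them fall between -2.6 kcal/mol and 0.0 kcal/mol; the step told here lies inside that range. With only the electronic barrier of a further step in hand: take off 1.3 kcal/mol, keep 1.3 kcal/mol as margin; at least four of five counted steps lay inside. Applied here the rule yields 64.8 kcal/mol, the calculation 64.0 kcal/mol; that leaves 0.8 kcal/mol, which is inside the margin.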